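A: Two bonds to settle in `CCOC(=O)[C:8]([CH-:5][N+:6]#[C:4]C)=[C:1](C)[CH3:2]>>CCOC(=O)/[C:8](=[CH:5]/[N:6]=[CH:4]/C)[C:1](C)=[CH2:2]`: H2-C4 forms and H2-C2 breaks.

B: Where do C2 and C4 sit in the reactant?

A: C2 is one of the two methyl carbons on C1. C4 is bonded to N6 and carries a methyl group of its own. N6 bears a formal plus charge, C5 a formal minus charge, and C8 carries the ester group.

B: And in the product those two charges are gone?

A: They are. C2-C1 rises to a double bond, C8-C5 rises to a double bond, C1-C8 drops to a single bond, and C4-N6 drops from a triple to a double bond. As drawn, from left to right, this step is a [1,6] shift of hydrogen from a methyl group, cis to the dipole on the far carbon of the vinyl group, to the nitrile carbon of a C-vinyl nitrile ylide, giving a 2-azatriene.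

B: Which structures carry the energies?

A: The saddle point and the minima on both sides were optimised at B3LYP-D3(BJ)/def2-SVP, and every other level here is a single point on those geometries.

B: Then two questions stay open. How high is the barrier to moving H2 from C2 to C4, and how far does its number differ from level to level?

A: Take the shifts ahead of the barriers. What follows is electronic energy at B3LYP-D3(BJ)/def2-SVP in the gas phase, with each barrier counted from the reactant at its lowest located minimum, wherever nothing else is named.

B: Begin with B3LYP/6-31G(d). What does that level do to the barrier?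

A: From B3LYP-D3(BJ)/def2-SVP to B3LYP/6-31G(d)//B3LYP-D3(BJ)/def2-SVP the barrier, counted from the reactant at its lowest located minimum, rises by 1.4 kcal/mol; both barriers are in electronic energy in the gas phase.

B: And B3LYP-D3(BJ)/def2-TZVP?

A: From B3LYP-D3(BJ)/def2-SVP to B3LYP-D3(BJ)/def2-TZVP//B3LYP-D3(BJ)/def2-SVP the barrier, counted from the reactant at its lowest located minimum, rises by 1.3 kcal/mol; both barriers are in electronic energy in the gas phase.

B: Now M06-2X/6-311+G(d,p).

A: From B3LYP-D3(BJ)/def2-SVP to M06-2X/6-311+G(d,p)//B3LYP-D3(BJ)/def2-SVP the barrier, counted from the reactant at its lowest located minimum, rises by 3.4 kcal/mol; both barriers are in electronic energy in the gas phase.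

B: What about PBE0-D3(BJ)/def2-SVP?

A: From B3LYP-D3(BJ)/def2-SVP to PBE0-D3(BJ)/def2-SVP//B3LYP-D3(BJ)/def2-SVP the barrier, counted from the reactant at its lowest located minimum, falls by 1.5 kcal/mol; both barriers are in electronic energy in the gas phase.

B: And the last one, ωB97M-V/def2-TZVP?

A: From B3LYP-D3(BJ)/def2-SVP to ωB97M-V/def2-TZVP//B3LYP-D3(BJ)/def2-SVP the barrier, counted from the reactant at its lowest located minimum, rises by 3.3 kcal/mol; both barriers are in electronic energy in the gas phase.

B: With the shifts in hand, what are the barriers themselves, in that same order of levels?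

A: On the geometries optimised at B3LYP-D3(BJ)/def2-SVP, the saddle point's and those of the minima on both sides, the barrier in electronic energy above the reactant at its lowest located minimum in the gas phase comes to 8.5 kcal/mol at B3LYP-D3(BJ)/def2-SVP, 9.9 kcal/mol at B3LYP/6-31G(d), 9.8 kcal/mol at B3LYP-D3(BJ)/def2-TZVP, 11.9 kcal/mol at M06-2X/6-311+G(d,p), 7.0 kcal/mol at PBE0-D3(BJ)/def2-SVP and 11.8 kcal/mol at ωB97M-V/def2-TZVP.

B: Now the reaction energies, from `CC#[N+][CH-]C(C(=O)OCC)=C(C)C` to `C=C(C)/C(=C\N=C\C)C(=O)OCC`. What does the geometry's own level give?

A: The step comes out with a reaction energy of -22.3 kcal/mol in electronic energy between the reactant and the product, each at its lowest located minimum at B3LYP-D3(BJ)/def2-SVP in the gas phase.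

B: And the next two levels, in the same order?

A: Next comes a reaction energy of -24.5 kcal/mol in electronic energy between the reactant and the product, each at its lowest located minimum at B3LYP/6-31G(d)//B3LYP-D3(BJ)/def2-SVP in the gas phase. Beside it stands a reaction energy of -24.1 kcal/mol in electronic energy between the reactant and the product, each at its lowest located minimum at B3LYP-D3(BJ)/def2-TZVP//B3LYP-D3(BJ)/def2-SVP in the gas phase.

B: The remaining three?

A: Then comes a reaction energy of -25.8 kcal/mol in electronic energy between the reactant and the product, each at its lowest located minimum at M06-2X/6-311+G(d,p)//B3LYP-D3(BJ)/def2-SVP in the gas phase. Next stands a reaction energy of -22.2 kcal/mol in electronic energy between the reactant and the product, each at its lowest located minimum at PBE0-D3(BJ)/def2-SVP//B3LYP-D3(BJ)/def2-SVP in the gas phase. Closing the series is a reaction energy of -27.5 kcal/mol in electronic energy between the reactant and the product, each at its lowest located minimum at ωB97M-V/def2-TZVP//B3LYP-D3(BJ)/def2-SVP in the gas phase.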